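Which bonds change in the step `C[S@:9](=O)[O:3][CH2:2][C:4](c1cccnc1)=[CH2:6]>>C[S:9](=O)([CH2:6][C:4](c1cccnc1)=[CH2:2])=[O:3]`, and what barrier does it have in two kinds of calculation on one set of geometries?

In the reactant the methylene carbon C2 bears O3, the oxygen that links it to the sulfur S9. Its other neighbour, C4, bears a pyridine ring and is joined by a double bond to the terminal methylene carbon C6. S9 carries a methyl group and a second oxygen, doubly bonded, and is drawn as a stereocentre. The step drawn here, read from left to right, is a [2,3] rearrangement of an allyl sulfinate to an allyl sulfone. The C6-S9 bond forms at the terminal carbon of the alkene, and the C2-O3 bond breaks in the same step. C4-C2 rises to a double bond, C6-C4 drops to a single bond, and O3-S9 rises to a double bond. At the saddle point the reacting atoms S9, O3, C2, C4 and C6 form a ring of five atoms. The product is new in three places: C2 is a terminal methylene, C6 is a methylene joined to S9, and S9 bears two doubly bonded oxygens and is drawn with no stereocentre.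

Electronic energies in the gas phase, barriers from the reactant at its lowest located minimum; both levels on geometries from B3LYP-D3(BJ)/def2-SVP. From M06-2X/def2-TZVP to ωB97M-V/def2-TZVP this step's barrier goes from 37.6 kcal/mol to 35.7 kcal/mol: by -1.9 kcal/mol. The median move among 98 steps of its class computed alike is -1.5 kcal/mol; eight of ten moves range from -1.9 kcal/mol to -1.1 kcal/mol: this step lies at the lower edge of that span. To estimate the barrier at ωB97M-V/def2-TZVP of a next step computed alike, take its barrier at M06-2X/def2-TZVP, add the median of the class and keep 0.4 kcal/mol as allowance; eight of ten or more of the counted steps lay inside. If nothing is added, this step's barrier at M06-2X/def2-TZVP is 1.9 kcal/mol off the one at ωB97M-V/def2-TZVP; the sum with the median, 36.1 kcal/mol, is 0.4 kcal/mol off, within the allowance. This step belongs to the 98 steps counted.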